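Read as drawn, the case under discussion is `C[Si](C)(C)OC[C@:4]1([Cl:3])[N:5]=[N:9]1>>C[Si](C)(C)OC[C:4][Cl:3].[N:5]#[N:9]`. The step drawn here, read from left to right, is a loss of dinitrogen from a diazirine to a carbene. The reactant's ring carbon, C4, carries two groups outside the ring: the chlorine Cl3 and a methylene group. That methylene carbon is bonded to an oxygen, and the oxygen in turn to a silicon bearing three methyl groups, which makes the side chain a trimethylsilyl ether. The oxygen stands two bonds from C4 and the silicon three. The reactant holds one three-membered ring, built from one carbon and two nitrogens. Within that ring C4 is bonded to N5 and to N9, and N5-N9 is drawn as a double bond; neither nitrogen carries a substituent. Two bonds break as drawn, C4-N5 and C4-N9, and the ring opens. N5-N9 is drawn as a triple bond in the product, where the two nitrogens form a separate molecule. In the other product C4 is bonded to two atoms only, Cl3 and the methylene carbon. The geometries are those optimised in the gas phase, and a solvent model enters by single-point energies on them; a barrier is counted from the reactant at its lowest located minimum; every barrier here is an electronic energy at B3LYP-D3(BJ)/def2-SVP. For this step the calculation gives a barrier of 33.2 kcal/mol in a conductor-like polarizable continuum model of acetonitrile and of 33.7 kcal/mol in the SMD (solvation model based on density) continuum model of acetonitrile: the change of model shifts the barrier by +0.5 kcal/mol. Looking at all 105 counted steps of this class, the median of the shifts is +0.6 kcal/mol, and +0.1 kcal/mol to +1.0 kcal/mol is the span of eight in ten; this step is one of the counted; it lies within that span. Where a further step of this class comes in, add 0.6 kcal/mol to the value in the conductor-like model of acetonitrile, and the result estimates that step's barrier in the SMD model of acetonitrile; that estimate has a margin of 0.5 kcal/mol, the span's greatest distance from the median; the margin is on the shift alone, not on how true either model is; at 0.5 kcal/mol the margin is over half of the median's 0.6 kcal/mol: the rule says which way the barrier shifts rather than how far. For the step at hand, 33.2 kcal/mol plus 0.6 kcal/mol gives 33.8 kcal/mol; computed in the SMD model of acetonitrile, the barrier is 33.7 kcal/mol, a distance of 0.1 kcal/mol, inside the margin; with nothing added the gap would be 0.5 kcal/mol.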